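What could the forecaster see, and what could it not? It could see the drawn structures and the list of bonds that change, and no number of the calculation was open to it. The drawing is this: `C/C(N)=[C:9](C)\[C:1](=[C:5](/C)O)[NH2:8]>>C/C(N)=[C:9](/C)[C:5](C)(O)[C-:1]=[NH2+:8]`.

Read it atom by atom. In the reactant C1 and C5 share a double bond. C1 carries the amino nitrogen N8 and the alkenyl group anchored at C9, while C5 carries a methyl group and a hydroxyl group. In the product C5 is saturated and bears C9, the methyl group, the hydroxyl group and C1. C1 keeps N8 as its other neighbour, and the drawing puts a negative charge on C1 and a positive charge on N8. So C5-C9 forms, C1-C9 breaks, C1-C5 drops to a single bond and C1-N8 gains double-bond character. Three things have to be known: how high the barrier is, how long the two carbon-carbon bonds are at the saddle point, and where on the path that saddle point lies.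

The forecaster pictured a shift of the alkenyl group from C1 to C5 through a bridged three-centre arrangement. It reasoned that the conjugation of the reactant would be destroyed and a divalent carbon created. The forecaster argued that the amino group would stabilise that carbon but would not make up for the lost double bond. It reasoned that the return from the carbene should have a low barrier, so the forward barrier should be the reaction energy plus a small increment. The forecaster concluded that the saddle point should resemble the high-energy product and lie late on the path. At that point C1-C9 would be stretched and C5-C9 would still be long.

Now the energies, and what do they rest on? What follows is electronic energy at ωB97M-V/def2-TZVP on geometries from B3LYP-D3(BJ)/def2-SVP in the gas phase wherever nothing else is named, with each barrier counted from the minimum at the reactant end of the path. The calculation assigns the step a reaction energy in electronic energy between the minima at the two ends of the path at ωB97M-V/def2-TZVP//B3LYP-D3(BJ)/def2-SVP in the gas phase that comes to 39.9 kcal/mol. How high is the saddle point itself, and does the answer depend on the functional? In the calculation, keeping the structures of the saddle point and of the minima on both sides as B3LYP-D3(BJ)/def2-SVP gave them, the barrier in electronic energy above the minimum at the reactant end of the path in the gas phase is 66.8 kcal/mol at B3LYP-D3(BJ)/def2-SVP, 65.0 kcal/mol at M06-2X/def2-TZVP and 65.0 kcal/mol at ωB97M-V/def2-TZVP. The blind forecast of 55.0 kcal/mol for the barrier in electronic energy above the minimum at the reactant end of the path at ωB97M-V/def2-TZVP//B3LYP-D3(BJ)/def2-SVP in the gas phase was 10.0 kcal/mol too low.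

Next, the two carbon-carbon distances. The bond that must break starts from a C1-C9 distance of 1.47 Å at the reactant end of the path and stands at a C1-C9 distance of 1.69 Å at the transition state. On this distance, the forecast of 2.05 Å for C1-C9 was 0.36 Å too long. The bond that must form ends at a C5-C9 distance of 1.54 Å at the product end of the path, and the optimised saddle point has a C5-C9 distance of 1.74 Å at the transition state. The forecast of 1.90 Å for C5-C9 was 0.16 Å too long.

How many stages does the path have? The path runs in one stage.

What has to be settled for the position of the saddle point is how far each bond has come. By bond order is meant the Wiberg bond order in the IAO basis, by charge the IAO charge, at B3LYP-D3(BJ)/def2-SVP. Atom by atom, the structures carry -0.03 e on C1 at the reactant end of the path against -0.24 e on C1 at the transition state. The neighbours show 0.21 e on C5 at the reactant end of the path against 0.27 e on C5 at the transition state, and -0.11 e on C9 at the reactant end of the path against -0.07 e on C9 at the transition state. The saddle point has a C5-C9 bond order of 0.59 beside a C1-C9 bond order of 0.65. Around C1 the same structure has a C1-N8 bond order of 1.16 and a C1-C5 bond order of 1.18. Measured between the two ends of the path, C5-C9 has made 62% of its change in bond order, and C1-C9 has made 40% of its change in bond order. The two forming and breaking bonds have made 51% of their change in bond order on average. C5-C9 is further along than C1-C9 at the transition state. As for the position of the saddle point, the blind forecast that the transition state would be late does not hold: the saddle point is central.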